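`CC(C)[C:8](C)=[C:7]=O.FC(F)C[CH:4]=[O:2]`

Two bonds have to be made, C8-C4 and C7-O2, and none is broken outright. C8-C7 drops to a single bond, and C4-O2 drops to a single bond. The reaction as drawn is `CC(C)[C:8](C)=[C:7]=O.FC(F)C[CH:4]=[O:2]>>CC(C)[C@@:8]1(C)[C:7](=O)[O:2][C@H:4]1CC(F)F`. In the ketene `CC(C)[C:8](C)=[C:7]=O`, C8 carries a methyl and an isopropyl group, and C7 carries the oxygen that stays outside the new ring as a carbonyl oxygen. In the aldehyde `FC(F)C[CH:4]=[O:2]`, C4 carries one hydrogen and a difluoroethyl chain, and O2 is the oxygen that ends up inside the ring. The product `CC(C)[C@@:8]1(C)[C:7](=O)[O:2][C@H:4]1CC(F)F` is a lactone with a ring of four atoms, C8, C7, O2 and C4, in which C8 and C4 each bear four different substituents.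

The saddle point of this step and the minima on both sides were optimised at B3LYP-D3(BJ)/def2-SVP. Every other level discussed here is a single point on those geometries. This leaves three open questions. How high is the barrier at the level of the optimisation? What do M06-2X/6-311+G(d,p) and ωB97X-D/def2-SVP give for the same saddle point? And how far does each of these numbers stand from the first one?

In what follows, barriers are counted from the separated molecules; unless something else is named they are given in electronic energy, in the gas phase, at B3LYP-D3(BJ)/def2-SVP. For the optimised structures, the calculation finds a barrier of 21.8 kcal/mol in electronic energy above the separated molecules at B3LYP-D3(BJ)/def2-SVP in the gas phase. Single points on these geometries supply a barrier of 27.3 kcal/mol in electronic energy above the separated molecules at M06-2X/6-311+G(d,p)//B3LYP-D3(BJ)/def2-SVP in the gas phase. The remaining level brings a barrier of 25.3 kcal/mol in electronic energy above the separated molecules at ωB97X-D/def2-SVP//B3LYP-D3(BJ)/def2-SVP in the gas phase.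

Now the reaction energies, which compare the ketene and the aldehyde with the lactone. The optimised minima carry a -35.8 kcal/mol reaction energy in electronic energy between the separate, relaxed molecules of the two sides at B3LYP-D3(BJ)/def2-SVP in the gas phase. The next single point comes to a -35.3 kcal/mol reaction energy in electronic energy between the separate, relaxed molecules of the two sides at M06-2X/6-311+G(d,p)//B3LYP-D3(BJ)/def2-SVP in the gas phase. The step closes with a -42.0 kcal/mol reaction energy in electronic energy between the separate, relaxed molecules of the two sides at ωB97X-D/def2-SVP//B3LYP-D3(BJ)/def2-SVP in the gas phase.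

What these numbers show for this one saddle point is confined to the levels named, and the last open question concerns the size of each shift. The levels are taken in the same order as before.

In electronic energy in the gas phase, the change from B3LYP-D3(BJ)/def2-SVP to M06-2X/6-311+G(d,p)//B3LYP-D3(BJ)/def2-SVP raises the barrier, counted from the separated molecules, by 5.4 kcal/mol. For the remaining level, in electronic energy in the gas phase, the change from B3LYP-D3(BJ)/def2-SVP to ωB97X-D/def2-SVP//B3LYP-D3(BJ)/def2-SVP raises the barrier, counted from the separated molecules, by 3.4 kcal/mol.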